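Notes on this step, structures first: `CS(=O)(=O)[N:3]=[N+:6]=[N-:7].CS[C:4]#[C:9]C>>CS[c:4]1[n:7][n:6][n:3](S(C)(=O)=O)[c:9]1C`. N3 carries the methylsulfonyl group, N6 is the central azide nitrogen, and the terminal nitrogen N7 has no substituent. On the alkyne, C4 carries the sulfur of the methylthio group and C9 carries a methyl group. Two bonds form, N3-C9 and N7-C4. So the sulfonyl-bearing nitrogen becomes the neighbour of the methyl-bearing carbon, and the sulfur-bearing carbon becomes the neighbour of the terminal nitrogen. The product is a five-membered ring of three nitrogens and two carbons. The step drawn here, read from left to right, is a 1,3-dipolar cycloaddition of an azide to an alkyne.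

What is open: how high is the barrier, what energy separates the two sides, and how far do these numbers differ from level to level? The saddle point and the minima on both sides were optimised at B3LYP-D3(BJ)/def2-SVP; every other level here is a single point on those optimised structures. For what follows, the setting, unless another is named: electronic energy, B3LYP-D3(BJ)/def2-SVP, the gas phase, with a barrier measured from the separated molecules.

The geometry's own level comes first. The calculation gives a barrier of 13.8 kcal/mol in electronic energy above the separated molecules at B3LYP-D3(BJ)/def2-SVP in the gas phase. The whole step carries a reaction energy of -66.7 kcal/mol in electronic energy between the separate, relaxed molecules of the two sides at B3LYP-D3(BJ)/def2-SVP in the gas phase.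

Now take the dispersion term away and keep the basis set. On the same geometries that leaves a barrier of 21.1 kcal/mol in electronic energy above the separated molecules at B3LYP/def2-SVP//B3LYP-D3(BJ)/def2-SVP in the gas phase. Across the step there is a reaction energy of -58.3 kcal/mol in electronic energy between the separate, relaxed molecules of the two sides at B3LYP/def2-SVP//B3LYP-D3(BJ)/def2-SVP in the gas phase. At B3LYP-D3(BJ)/def2-SVP, in electronic energy, the D3(BJ) dispersion term lowers the barrier, counted from the separated molecules, by 7.3 kcal/mol.

Next, put the dispersion term back and change the basis set: what does B3LYP-D3(BJ)/def2-TZVP give? The saddle point comes out with a barrier of 17.9 kcal/mol in electronic energy above the separated molecules at B3LYP-D3(BJ)/def2-TZVP//B3LYP-D3(BJ)/def2-SVP in the gas phase. For the two sides, the same geometries yield a reaction energy of -56.9 kcal/mol in electronic energy between the separate, relaxed molecules of the two sides at B3LYP-D3(BJ)/def2-TZVP//B3LYP-D3(BJ)/def2-SVP in the gas phase. Going from B3LYP-D3(BJ)/def2-SVP to B3LYP-D3(BJ)/def2-TZVP//B3LYP-D3(BJ)/def2-SVP, in electronic energy in the gas phase, raises the barrier, counted from the separated molecules, by 4.1 kcal/mol.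

Keep that basis set and swap the hybrid: what does PBE0-D3(BJ)/def2-TZVP give? The climb is a barrier of 18.1 kcal/mol in electronic energy above the separated molecules at PBE0-D3(BJ)/def2-TZVP//B3LYP-D3(BJ)/def2-SVP in the gas phase. The whole step carries a reaction energy of -66.8 kcal/mol in electronic energy between the separate, relaxed molecules of the two sides at PBE0-D3(BJ)/def2-TZVP//B3LYP-D3(BJ)/def2-SVP in the gas phase. Going from B3LYP-D3(BJ)/def2-SVP to PBE0-D3(BJ)/def2-TZVP//B3LYP-D3(BJ)/def2-SVP, in electronic energy in the gas phase, raises the barrier, counted from the separated molecules, by 4.3 kcal/mol.

Two levels remain. On the same geometries the next one yields a barrier of 20.5 kcal/mol in electronic energy above the separated molecules at ωB97M-V/def2-TZVP//B3LYP-D3(BJ)/def2-SVP in the gas phase. Across the step there is a reaction energy of -64.7 kcal/mol in electronic energy between the separate, relaxed molecules of the two sides at ωB97M-V/def2-TZVP//B3LYP-D3(BJ)/def2-SVP in the gas phase. Going from B3LYP-D3(BJ)/def2-SVP to ωB97M-V/def2-TZVP//B3LYP-D3(BJ)/def2-SVP, in electronic energy in the gas phase, raises the barrier, counted from the separated molecules, by 6.7 kcal/mol.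

The last one has a different basis set again. The climb comes out as a barrier of 19.6 kcal/mol in electronic energy above the separated molecules at ωB97X-D/6-311+G(d,p)//B3LYP-D3(BJ)/def2-SVP in the gas phase. The two sides are separated by a reaction energy of -67.2 kcal/mol in electronic energy between the separate, relaxed molecules of the two sides at ωB97X-D/6-311+G(d,p)//B3LYP-D3(BJ)/def2-SVP in the gas phase. Going from B3LYP-D3(BJ)/def2-SVP to ωB97X-D/6-311+G(d,p)//B3LYP-D3(BJ)/def2-SVP, in electronic energy in the gas phase, raises the barrier, counted from the separated molecules, by 5.8 kcal/mol.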